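Which bonds have to be made and broken in `CO[B:1](OC)[CH2:8]/[CH:3]=[CH:9]\C.C=C[CH:5]=[O:4]>>C=C[C@H:5]([C@H:9](C)[CH:3]=[CH2:8])[O:4][B:1](OC)OC`? C9-C5 and B1-O4 form, and C8-B1 breaks. C9-C5 is the new carbon-carbon bond between the two molecules, B1-O4 is the new bond from boron to the aldehyde oxygen, and C8-B1 is lost from the allyl chain.

What happens to the bonds that neither form nor break? The boron compound has its double bond between C3 and C9. C9-C3 drops to a single bond and C3-C8 rises to a double bond, so the double bond shifts one position along the chain. In the aldehyde, O4-C5 drops to a single bond. The vinyl group on C5 stands unchanged in the product.

Where does each atom end up? In the product, C5, the carbonyl carbon of the aldehyde, bears a hydrogen, the vinyl group, O4 and C9. C9 keeps its methyl group and its hydrogen and is bonded to C3 and C5. C3 and C8 now make up a new vinyl group, with C8 as its methylene end. B1 keeps its two methoxy groups and takes O4 as a third oxygen. As drawn, the double bond of the boron compound is cis, with C8 and the methyl group on C9 on the same side. C5 and C9 are both stereocentres in the product as drawn.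

What shape do the reacting atoms take? All six bond changes belong to the same step. At the transition state B1, C8, C3, C9, C5 and O4 form a ring of six atoms, and that ring is a boat.

How high is the barrier of this step?

No structure was relaxed in a solvent: each number there rests on single points at the gas-phase geometries and is set against the gas phase; energies are electronic, at B3LYP-D3(BJ)/def2-SVP, the barrier counted from the complex of the two partners; 0.5 kcal/mol or less counts as about the same. For this boat the calculation finds a barrier of 15.0 kcal/mol in the gas phase.

The conductor-like model raises the barrier by 0.5 kcal/mol in acetonitrile and raises it by 0.3 kcal/mol in toluene: both count as about the same as in the gas phase. SMD raises the barrier by 0.2 kcal/mol in acetonitrile and raises it by 0.2 kcal/mol in toluene: both count as about the same as in the gas phase. For each solvent the two continuum models, the conductor-like one and SMD, give barriers within 0.5 kcal/mol of each other.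

The charges are IAO charges. The labelled atoms as drawn are B1, C8, C3, C9, C5 and O4: at them C9-C5 and B1-O4 form, C8-B1 breaks, C3-C8 rises to a double bond, and C9-C3 and O4-C5 drop to single bonds. Signs aside, the labelled atoms bear 0.27 e less charge at the transition state than at the reactant end of the path. Of every 100 steps computed alike whose labelled atoms bear over 0.10 e less charge, signs aside, at the transition state, acetonitrile in the conductor-like model lowers the barrier in 31, leaves it about the same in 35 and raises it in 34: this step is one of the 35 with about the same barrier; in SMD acetonitrile leaves this step's barrier about the same.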